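Three bonds are at stake in `c1coc([C@H:6]([F:2])[CH2:4][SiH3:7])c1>>[F:2][SiH3:7].c1coc([CH:6]=[CH2:4])c1`. Si7-F2 forms. Si7-C4 breaks. C6-F2 breaks. The step drawn here, read from left to right, is a four-centre beta-elimination of a 2-substituted ethylsilane. The reactant is one molecule, `[F:2][C@H:6]([CH2:4][SiH3:7])c1ccco1`, with a two-carbon chain between a furan ring and a silyl group. C6 is a stereocentre: it bears F2, one hydrogen, C4 and the furan ring, joined at the ring carbon next to the ring oxygen. C4 is a methylene carbon bearing Si7, and Si7 carries three hydrogens. F2 and Si7 stand on the neighbouring carbons C6 and C4. The products are two molecules. In `[F:2][SiH3:7]`, Si7 now bears F2. In `[CH2:4]=[CH:6]c1ccco1`, C4-C6 rises to a double bond, which makes a vinyl group on the furan ring, with C4 as its methylene end. Measured from the reactant at its lowest located minimum, the two barriers share one level, B3LYP-D3(BJ)/def2-SVP in the gas phase, which also gave geometries and harmonic frequencies; in this class one molecule passes through the saddle point. Vibrations keep half a quantum each even at absolute zero: the zero-point energy; its change on the way to the saddle point goes into the barrier. -1.3 kcal/mol: that is the correction of this step, whose barrier is 27.3 kcal/mol in electronic energy and 26.0 kcal/mol with zero-point energy. Among 138 steps of this class the correction runs from -1.8 kcal/mol to -1.1 kcal/mol in four cases of five, with -1.5 kcal/mol as its median; the step told here lies inside that range. A margin of 0.4 kcal/mol around the electronic barrier less 1.5 kcal/mol took in at least four in five of these steps: keep it for a further step. 27.3 kcal/mol less 1.5 kcal/mol leaves 25.8 kcal/mol; computed: 26.0 kcal/mol; the gap, 0.2 kcal/mol, lies inside the margin.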